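`COC(=O)O[C:3]1=[CH:7][C@H:6](c2ccccc2)[N:8]=[N:5][CH2:1]1>>COC(=O)O[C:3](/[CH:7]=[CH:6]\c1ccccc1)=[CH2:1].[N:8]#[N:5]`

`O=C[C:3]1=[CH:7][C@H:6](c2ccccc2)[N:8]=[N:5][CH2:1]1>>O=C[C:3](/[CH:7]=[CH:6]\c1ccccc1)=[CH2:1].[N:8]#[N:5]`

The pair shown is made of two reactions of a single class: each time, from left to right as drawn, a retro-Diels-Alder loss of dinitrogen from a 3,6-dihydropyridazine to a diene.

The single change between the two structures is the group on C3: the methoxycarbonyloxy member carries a methoxycarbonyloxy group there, and the formyl member carries a formyl group. On the left-hand side of each reaction stands one molecule, a six-membered ring made up of C1, C3, C7, C6, N8 and N5, with a phenyl group on C6. On the right-hand side stand two molecules: dinitrogen, made of N5 and N8, and an open-chain diene running C1, C3, C7, C6, with a methylene end at C1 and the phenyl group at C6.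

The changes in the bonds are the same in both members. C6-N8 breaks and C1-N5 breaks. C3-C1 rises to a double bond, and C6-C7 rises to a double bond. C7-C3 drops to a single bond. N5-N8, a double bond in the ring, rises to a triple bond in dinitrogen.

The methoxycarbonyloxy group is joined to C3 through an oxygen atom, the formyl group through its carbonyl carbon. On both sides of each reaction the group sits on C3, an atom whose bonds to C1 and C7 change. That places it next to C1, the carbon cut from N5. C6-N8 lies further off, with C7 between C3 and C6.

Reactants and products keep the structures optimised at B3LYP-D3(BJ)/def2-SVP, at whichever level their energy is computed; which member has the lower, that is the more negative, reaction energy is said only for differences above 1.0 kcal/mol; both reaction energies are defined alike: the difference between the separate, relaxed molecules of the two sides, with the left-hand side subtracted; gas phase and electronic energy are common to the four reaction energies.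

At B3LYP-D3(BJ)/def2-SVP, -32.3 kcal/mol is computed as the reaction energy of the methoxycarbonyloxy member, -30.8 kcal/mol as that of the formyl member; the two differ by 1.5 kcal/mol, with the methoxycarbonyloxy member the lower.

For the reaction energy at ωB97M-V/def2-TZVP the calculation returns -36.2 kcal/mol for the methoxycarbonyloxy member and -35.9 kcal/mol for the formyl member, 0.3 kcal/mol from each other: no lower member is named.

Subtracting the methoxycarbonyloxy member's reaction energy from the formyl member's gives the energy of a formal exchange: the formyl member's reaction forwards, the methoxycarbonyloxy member's backwards.

From B3LYP-D3(BJ)/def2-SVP to ωB97M-V/def2-TZVP, -3.9 kcal/mol is the shift of the methoxycarbonyloxy member's reaction energy and -5.1 kcal/mol that of the formyl member's; the difference reads +1.5 kcal/mol at B3LYP-D3(BJ)/def2-SVP and +0.3 kcal/mol at ωB97M-V/def2-TZVP and so changes by 1.2 kcal/mol.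

From 253 reactions of this class 315 pairs were formed and counted: a reaction energy shifts by 4.5 kcal/mol in the median, a difference by 0.5 kcal/mol (sizes only); eight in ten differences change by 1.2 kcal/mol at most; 240 pairs can be ranked at B3LYP-D3(BJ)/def2-SVP, and at ωB97M-V/def2-TZVP the ranking is unchanged in 201, reversed in none and lost, as too close, in 39; this pair was itself counted for the class.

Given a further pair from this class, take the difference as it stands at B3LYP-D3(BJ)/def2-SVP and use that value at ωB97M-V/def2-TZVP: eight pairs out of ten stay within 1.2 kcal/mol; the ranking is kept in 201 of 240 ranked pairs; a difference changes by 0.5 kcal/mol in the median, a reaction energy on its own shifts by 4.5 kcal/mol: at least twice as much; agreement between the two settings is counted; the accuracy of either level is a separate matter.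

This pair's own difference changes by 1.2 kcal/mol between the two settings, within the rule's 1.2 kcal/mol; the ranking that can be given at B3LYP-D3(BJ)/def2-SVP, with the methoxycarbonyloxy member lower, is too close to call at ωB97M-V/def2-TZVP.

How often such an estimate holds was counted on some computed cases of the class; for further cases it may hold less often.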